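I read the drawing. The reaction as drawn is `Fc1[c:3]([O-:1])cc2c(c1)occ2C(=O)/C=C/c1cccc(Cl)c1.[CH3:7][Br:9]>>O=C(/C=C/c1cccc(c1)Cl)c1c2c(oc1)cc(F)[c:3]([O:1][CH3:7])c2.[Br-:9]`. O1 carries the negative charge and sits on C3, a carbon of a six-membered ring fused to a furan ring. One ring carbon beside C3 bears fluorine. The furan ring bears a ketone carbonyl, and that carbonyl continues into a carbon-carbon double bond and a chlorinated phenyl ring. In the other partner, C7 is a methyl carbon with three hydrogens and Br9. So I commit to two changes. O1-C7 forms. C7-Br9 breaks.

As drawn, the step is a displacement of halide from an alkyl halide by an aryloxide.

Now the expectation from the structures. The forecaster pictured O1 attacking C7 from the side opposite Br9. It reasoned that the charge on O1 would spread into the ring system. The forecaster argued that the fluorine and the enone carbonyl would pull further charge away. It expected the transition state to localize charge back onto O1 at a cost in delocalization energy. The forecaster concluded that the barrier should exceed that of a small alkoxide. It judged the transition state to be roughly central. It expected both bonds to be stretched there.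

I turn to the geometry. The computation shows C7-Br9 measuring 1.97 Å at the reactant end. How far apart are the reacting atoms at the transition state? The computed structure has lengths of 2.04 Å for O1-C7 and 2.34 Å for C7-Br9 at the saddle. The forecast of 2.00 Å for O1-C7 was 0.04 Å too short. As to the bond to bromine, the forecast of 2.30 Å for C7-Br9 ended up 0.04 Å too short. I also write down O1-C7 at 1.43 Å at the path's end.

Lengths alone leave me short of bonding, so I want bond orders. GFN2-xTB supplied both the charges and the Wiberg bond orders. Bond by bond, I write down O1-C7 with a bond order of 0.30 at the transition state and C7-Br9 with a bond order of 0.59. Beside them stands C3-O1 with a bond order of 1.31.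

Which partner gives electrons? The substrate has given up charge at the saddle point, and the bromomethane has taken up charge at the transition state.

How high is the step? Gas-phase electronic energy is meant, counted from the partners' complex, unless said otherwise. Geometries and energies were obtained with a neural network potential named OrbMol v2. I arrive at a barrier of 9.8 kcal/mol. The blind guess of 15.0 kcal/mol for the barrier turned out 5.2 kcal/mol too high. The path was traced from one initial conformer. The potential imitates ωB97M-V in def2-TZVPD.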